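Let us put `CC1(O)C[C:7](C)(O)[C:1]1(N)[OH:6]` on the board and read what sits where. It is a four-membered carbon ring. C1 carries an amino group and a hydroxyl group, and that hydroxyl group is O6 with H6 on it. Its ring neighbour C7 carries a methyl group and a hydroxyl group of its own. On its other side C1 is bonded to a further ring carbon, again with a methyl and a hydroxyl group, and a methylene group closes the ring.

Now the product, `CC(O)(C[CH:7](C)O)[C:1](N)=[O:6]`. The ring is open. C7-C1 breaks, O6-H6 breaks, and C7-H6 forms, so the hydrogen that stood on oxygen stands on carbon. C1-O6 rises to a double bond, and with the amino group on C1 we have a primary amide. The four reacting atoms, C1, O6, H6 and C7, form a ring of four atoms at the transition state.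

What would one say from the structures alone? The forecaster reasoned that a hydrogen bridging two atoms bonded to the same carbon could not take a linear arrangement, and that this should keep the barrier high. It reasoned that the opening of the small ring would bring the barrier down somewhat, and that the making of the amide carbonyl, with the amino group giving into it, would do the same. The forecaster thought the hydroxyl group on C7 would help by stabilising charge that builds on that carbon. On the geometry, the forecaster pictured a ring bond that would be long and largely gone, while H6 was expected to sit closer to O6 than to C7. It concluded that the carbon-carbon cleavage would be further along than the making of the carbon-hydrogen bond.

How does the saddle point look? The calculation gives C7-H6 at 1.77 Å and O6-H6 at 1.07 Å and C7-C1 at 2.38 Å at the transition state. On the ring bond: the forecast of 2.15 Å for C7-C1 came out 0.23 Å too short. On the new bond to hydrogen: the forecast of 1.45 Å for C7-H6 came out 0.32 Å too short.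

Lengths are one measure, and how far each bond has changed is another. A word on the scheme: the charges are IAO charges and the bond orders are of Wiberg's kind, in the IAO basis, at B3LYP-D3(BJ)/def2-SVP on the data set's geometries. The calculation gives a bond order of 0.19 for C7-C1 at the transition state and a bond order of 0.22 for C7-H6. Expressed as shares, C7-C1 stands at 80% of its change in bond order, and C7-H6 stands at 24% of its change in bond order. On these two bonds: the blind forecast that C7-C1 would be further along than C7-H6 at the transition state holds: at the transition state, C7-C1 is further along than C7-H6. For the bond from oxygen to hydrogen, O6-H6 stands at 34% of its change in bond order at the transition state, and at the transition state, C7-C1 is further along than O6-H6. The carbonyl in the making shows a bond order of 1.15 for C1-O6 at the transition state.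

Where does the charge sit in this four-atom ring? The calculation puts C1 with a charge of 0.44 e next to C7 with a charge of -0.11 e. The migrating hydrogen appears as H6 with a charge of 0.32 e, bound to O6 with a charge of -0.53 e.

Where does the saddle point stand between the two sides? Over the bonds, on average the three forming and breaking bonds stand at 46% of their change in bond order, and the saddle point is central.

Only now do we ask how high the climb is. The convention: what follows is electronic energy at B3LYP-D3/TZVP in the gas phase wherever nothing else is named, with each barrier counted from the reactant as the data set optimised it on its own. The saddle point and the energies, at B3LYP-D3/TZVP, come from the RGD1 data set, which assigned the saddle point to this reaction with a trained classifier and reports no path followed from it at a DFT level; ours, on the data set's geometries, are the bond orders and charges, at B3LYP-D3(BJ)/def2-SVP. For the forward direction the calculation gives a barrier in electronic energy at B3LYP-D3/TZVP in the gas phase (above the reactant as the data set optimised it on its own) that comes to 58.2 kcal/mol. On that height: the blind forecast of 45.0 kcal/mol for the barrier in electronic energy at B3LYP-D3/TZVP in the gas phase (above the reactant as the data set optimised it on its own) came out 13.2 kcal/mol too low. Setting the ring beside the open amide, the calculation gives a reaction energy in electronic energy at B3LYP-D3/TZVP in the gas phase (between the molecules of the two sides, each as the data set optimised it on its own) that comes to -32.3 kcal/mol. For the way back, from the amide to the ring, it gives a reverse barrier of 90.6 kcal/mol in electronic energy at B3LYP-D3/TZVP in the gas phase (above the product as the data set optimised it on its own).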